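Look first at what sits on the reacting atoms in `C1COC([C:8](=[CH2:7])[CH2:5][N:2]=[N+:3]=[N-:6])O1>>C1COC([C:8]([CH2:7][N:6]=[N+:3]=[N-:2])=[CH2:5])O1`. On the left, C8 stands in the middle of a three-carbon chain, double-bonded to the methylene end C7 and single-bonded to C5, and C5 carries the azide through N2. The terminal azide nitrogen N6 has no bond to carbon on this side. The remaining substituent on C8 is a ring. That ring has five atoms, two of them oxygen, and it is attached through the carbon between the two oxygens. On the right, N6 is bonded to C7, and C5 is the methylene end of the double bond.

As drawn, from left to right, this step is a [3,3]-sigmatropic shift of an allylic azide (Winstein rearrangement). The molecules on the two sides of this step are the same, though atoms have changed places: the step is degenerate.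

Which bonds have to change? N6-C7 forms and N2-C5 breaks. In the carbon chain, C5-C8 rises to a double bond and C8-C7 drops to a single bond.

Does the path pass through an intermediate on the way? The path runs in one stage.

How long are the two carbon-nitrogen contacts at the transition state? The optimised structure has 2.09 Å for N6-C7 and 2.09 Å for N2-C5 at the transition state.

How far has each bond come there? For this question, by bond order is meant the Wiberg bond order in the IAO basis, by charge the IAO charge, at B3LYP-D3(BJ)/def2-SVP. N6-C7 stands at 40% of its change in bond order at the transition state, and N2-C5 stands at 61% of its change in bond order. The calculation shows a bond order of 0.38 for N6-C7, beside a bond order of 0.37 for N2-C5.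

What of the bonds between these two contacts? The carbon chain has a bond order of 1.45 for C5-C8 and a bond order of 1.44 for C8-C7. In the azide chain stand a bond order of 1.89 for N3-N6 and a bond order of 1.89 for N2-N3.

Where between reactant and product does this structure lie? On average the two forming and breaking bonds stand at 50% of their change in bond order, and the saddle point is central.

How high is the climb to it? For the energies, unless something else is named, barriers are counted from the minimum at the reactant end of the path and given in electronic energy, in the gas phase, at ωB97M-V/def2-TZVP//B3LYP-D3(BJ)/def2-SVP. The step requires a barrier that comes to 26.5 kcal/mol above the minimum at the reactant end of the path, in electronic energy at ωB97M-V/def2-TZVP//B3LYP-D3(BJ)/def2-SVP in the gas phase.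

Where does the step end? It closes with a 0.0 kcal/mol reaction energy between the minima at the two ends of the path, in electronic energy at ωB97M-V/def2-TZVP//B3LYP-D3(BJ)/def2-SVP in the gas phase.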